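`Fc1ccc([C+]([CH:8]=[CH2:2])[CH:5]=[CH2:1])cc1`

Exam question: what does exchanging the 4-fluorophenyl group for the 3,5-difluorophenyl group do to the ring closure of a cation with two vinyl arms, at the barrier and at the transition state?

Both reactions share one skeleton: a cationic central carbon carrying two vinyl groups and an aryl ring, with the methylene ends C1 and C2 as the atoms that join. The 4-fluorophenyl member is drawn `Fc1ccc([C+]([CH:8]=[CH2:2])[CH:5]=[CH2:1])cc1>>Fc1ccc(C2=[CH:5][CH2:1][CH2:2][CH+:8]2)cc1` and the 3,5-difluorophenyl member `Fc1cc(F)cc([C+]([CH:8]=[CH2:2])[CH:5]=[CH2:1])c1>>Fc1cc(F)cc(C2=[CH:5][CH2:1][CH2:2][CH+:8]2)c1`. C2-C1 forms. C5-C1 drops to a single bond, C2-C8 drops to a single bond, and the bond between the central carbon and C5 rises to a double bond. The product carries a five-membered ring, and its formal charge stands on C8.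

The change lies on the aryl ring. That ring stands on the central carbon, next to C5 and C8, and the fluorines sit out on it, away from C1 and C2, the atoms that gain a bond. The 4-fluorophenyl member has one fluorine, opposite the point of attachment; the 3,5-difluorophenyl member has two, both meta to it.

What does this exchange do to the barrier? What happens at each transition state? Where does each step end?

Unless something else is named, an energy here is an electronic energy at ωB97M-V/def2-TZVP on geometries from B3LYP-D3(BJ)/def2-SVP in the gas phase and a barrier is counted from the reactant at its lowest located minimum. For the barrier, from the 4-fluorophenyl member to the 3,5-difluorophenyl member the barrier in electronic energy above the reactant at its lowest located minimum at ωB97M-V/def2-TZVP//B3LYP-D3(BJ)/def2-SVP in the gas phase goes down by 3.1 kcal/mol, from 12.4 kcal/mol to 9.3 kcal/mol.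

Now the transition states, starting with the one bond drawn as new. Bond orders are Wiberg bond orders in the IAO basis, at B3LYP-D3(BJ)/def2-SVP. How far has C2-C1 come at each saddle point? The share of its change in bond order that C2-C1 has made at the transition state of the 4-fluorophenyl member, 41%, and that at the transition state of the 3,5-difluorophenyl member, 38%, are about the same.

Where does each saddle point stand on its path? The transition state of the 4-fluorophenyl member is central, and the transition state of the 3,5-difluorophenyl member is early.

Where does each step end? In the calculation, the reaction energy in electronic energy between the reactant and the product, each at its lowest located minimum at ωB97M-V/def2-TZVP//B3LYP-D3(BJ)/def2-SVP in the gas phase for the 3,5-difluorophenyl member, -16.6 kcal/mol, is lower than that for the 4-fluorophenyl member, -12.3 kcal/mol.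

The calculation closes with a second pair of barriers: the barrier in electronic energy above the reactant at its lowest located minimum at B3LYP-D3(BJ)/def2-SVP in the gas phase for the 3,5-difluorophenyl member, 12.1 kcal/mol, is lower than that for the 4-fluorophenyl member, 14.9 kcal/mol.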